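Reacting atoms, as drawn in `CC(=O)[N-:2][N+:3](C)=[CH2:6].COC(=O)O[CH:5]=[CH2:1]>>COC(=O)O[C@H:5]1[CH2:6][N:3](C)[N:2](C(C)=O)[CH2:1]1`: N2 carries the acetyl group and the formal negative charge; its neighbour N3 carries a methyl group and the formal positive charge and is double-bonded to C6, a methylene end. On the other molecule, C5 holds the oxygen of the methoxycarbonyloxy group, and C1 is the unsubstituted methylene end of the carbon-carbon double bond. As drawn, from left to right, this step is a 1,3-dipolar cycloaddition of an azomethine imine to an alkene. The left side has two molecules: the azomethine imine `[CH2:6]=[N+:3](C)[N-:2]C(C)=O`, neutral overall with its two opposite charges on neighbouring nitrogens, and the alkene `[CH2:1]=[CH:5]OC(=O)OC`, methyl vinyl carbonate. The right side has one molecule, `COC(=O)O[C@H:5]1[CH2:6][N:3](C)[N:2](C(C)=O)[CH2:1]1`, with a five-membered ring made of C5, C6, N3, N2 and C1. Two bonds are new on this side: C6-C5 forms and N2-C1 forms. C6-N3 drops to a single bond, and C5-C1 drops to a single bond. N2 and N3 carry no formal charge in the ring. C5 is now a stereocentre, drawn with one configuration, and bears one hydrogen. The comparison is of electronic energies in the gas phase; each reaction energy is taken between the separate, relaxed molecules of the two sides; the geometries come from B3LYP-D3(BJ)/def2-SVP and stay the same at both levels. This step's reaction energy reads -48.6 kcal/mol at B3LYP-D3(BJ)/def2-SVP and -40.5 kcal/mol at B3LYP-D3(BJ)/def2-TZVP, a shift of +8.1 kcal/mol. Among the 238 steps counted for this class, the median shift is +8.8 kcal/mol, with eight of ten between +8.0 kcal/mol and +10.1 kcal/mol; this step, one of those counted, lies inside that span. On a further step of the class, add 8.8 kcal/mol to its reaction energy at B3LYP-D3(BJ)/def2-SVP to estimate the one at B3LYP-D3(BJ)/def2-TZVP, with a margin of 1.3 kcal/mol, that span's farthest reach from its median; what the margin covers is the shift's spread among the counted steps, not the error of either level. On this step: -48.6 kcal/mol plus 8.8 kcal/mol gives -39.8 kcal/mol, where B3LYP-D3(BJ)/def2-TZVP gives -40.5 kcal/mol, a gap of 0.7 kcal/mol, inside the margin.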